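`C[CH2:9][OH:4].C1COC(C[CH:6]=[O:7])O1>>C[CH:9]=[O:4].C1COC(C[CH2:6][OH:7])O1`

`C[CH2:9][OH:4].Fc1ccc(C[CH:6]=[O:7])cc1>>C[CH:9]=[O:4].Fc1ccc(C[CH2:6][OH:7])cc1`

The two reactions drawn here belong to one class: read from left to right, each is an uncatalysed transfer of two hydrogens from an alcohol to a carbonyl group.

In both reactions the molecule that gives up two hydrogens is ethanol, and the molecule that takes them up is an aldehyde with C6 as its carbonyl carbon and O7 as its carbonyl oxygen. In ethanol, C9 is the carbon that bears the hydroxyl group and carries H9, while O4 is the hydroxyl oxygen and carries H4. The labels and the bond changes are the same in the 1,3-dioxolan-2-yl member and the 4-fluorophenyl member. Two bonds form: H9-C6 and H4-O7. Two bonds break: H9-C9 and O4-H4. C9-O4 rises to a double bond, and C6-O7 drops to a single bond. Ethanol becomes acetaldehyde, and the aldehyde becomes a primary alcohol. The one group that is changed sits on the methylene carbon bonded to C6, one atom removed from the reacting atoms. In the 1,3-dioxolan-2-yl member it is a five-membered ring of three carbons and two oxygens, attached through the carbon between the oxygens. In the 4-fluorophenyl member it is a benzene ring with fluorine para to the point of attachment. Each group passes unchanged into the product alcohol.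

A barrier means, for both members, the height above the separated molecules; no structure is optimised anew in the solvent model: the geometries are the gas-phase ones; every barrier below is an electronic energy at B3LYP-D3(BJ)/def2-SVP; gaps of 1.0 kcal/mol or less are left uncalled. The 1,3-dioxolan-2-yl member's barrier stands at 17.1 kcal/mol and the 4-fluorophenyl member's at 18.3 kcal/mol in the gas phase, a gap of 1.2 kcal/mol with the 1,3-dioxolan-2-yl member as the lower. In a conductor-like polarizable continuum model of acetonitrile, the 1,3-dioxolan-2-yl member has a barrier of 19.9 kcal/mol and the 4-fluorophenyl member one of 20.2 kcal/mol: the two lie 0.3 kcal/mol apart, too close to call. With the change of medium the 1,3-dioxolan-2-yl member's barrier moves by +2.8 kcal/mol and the 4-fluorophenyl member's by +1.9 kcal/mol; the gap, the 4-fluorophenyl member's barrier less the 1,3-dioxolan-2-yl member's, goes from +1.2 kcal/mol to +0.3 kcal/mol: a move of 0.9 kcal/mol. Across 250 counted pairs of 226 reactions in this class, 2.4 kcal/mol is the median size of a barrier's move and 0.4 kcal/mol that of a gap's; eight of ten gaps move by 0.9 kcal/mol or less; 136 of the pairs have a gap that is called in the gas phase: in the conductor-like model of acetonitrile the order is kept in 111 of these, turned round in none and too close to call in 25; this pair is among those counted. If a further pair of this class is in question, the gap in the conductor-like model of acetonitrile is estimated as the gap in the gas phase, plus or minus 0.9 kcal/mol in eight cases of ten; against a gap's 0.4 kcal/mol, a barrier's own median move is 2.4 kcal/mol: twice as much or more; the 0.9 kcal/mol comes from the spread of the gaps' moves and holds nothing of the error of the continuum model. For this pair the gap's move is 0.9 kcal/mol: within the 0.9 kcal/mol of eight in ten; and the order that is called in the gas phase cannot be called in the conductor-like model of acetonitrile.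

How often such an estimate holds was counted on some computed cases of the class; for further cases it may hold less often.

Outside that comparison, on the same geometries, the more reliable ωB97M-V/def2-TZVP gives gas-phase barriers of 26.4 kcal/mol for the 1,3-dioxolan-2-yl member and 26.7 kcal/mol for the 4-fluorophenyl member.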